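In `C[C:6](=[O:8])[N:1](CC#N)[SiH3:7]>>C/[C:6]([O:8][SiH3:7])=[N:1]\CC#N`, the bond to be made is Si7-O8 and the bond to be broken is Si7-N1.

The step drawn here, read from left to right, is a 1,3-shift of a silyl group from nitrogen to oxygen.

What is the molecule on the left? It is an amide. C6 carries a methyl group, a double bond to O8 and a single bond to N1. N1 carries Si7 and a cyanomethyl group, joined through its methylene end. Si7 bears three hydrogens.

What is the molecule on the right? It is an imine with a silyloxy group on its carbon. C6 carries the methyl group, a single bond to O8 and a double bond to N1. O8 links C6 to Si7, and N1 has the cyanomethyl group as its one single-bonded partner.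

What happens between C6 and its two neighbours? N1-C6 rises to a double bond. C6-O8 drops to a single bond.

The comparison is of electronic energies in the gas phase; each reaction energy is taken between the reactant and the product, each at its lowest located minimum; one set of geometries, optimised at B3LYP-D3(BJ)/def2-SVP, serves both levels.

This step's reaction energy is 3.5 kcal/mol at B3LYP/def2-SVP and 4.7 kcal/mol at B3LYP-D3(BJ)/def2-SVP; that is a shift of +1.2 kcal/mol.

For this class (198 counted steps), the same change of level shifts the reaction energy by +1.9 kcal/mol in the median, by +1.0 kcal/mol to +3.6 kcal/mol in eight of ten; this step is among those counted and lies inside that span.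

As to a further step of the class, add 1.9 kcal/mol to the value at B3LYP/def2-SVP, and the result estimates its reaction energy at B3LYP-D3(BJ)/def2-SVP, give or take 1.7 kcal/mol, that span's farthest reach from its median; the margin tells how well the one level can stand in for the other in this class, not how accurate either is.

Applied to this step, the rule turns 3.5 kcal/mol into 5.4 kcal/mol (plus 1.9 kcal/mol); at B3LYP-D3(BJ)/def2-SVP the calculation gives 4.7 kcal/mol, 0.7 kcal/mol away, inside the margin.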